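At the reactant end of the path, before any bond has started to change, a single molecule is present, and the step as a whole is drawn `c1ccc(-[c:4]2[n:2][n:8][n:5](C3CC3)[n:7]2)cc1>>c1ccc([C:4]#[N+:7][N-:5]C2CC2)cc1.[N:2]#[N:8]`. The step drawn here, read from left to right, is a loss of dinitrogen from a 2,5-disubstituted tetrazole to a nitrile imine.

The reactant, `c1ccc(-[c:4]2[n:2][n:8][n:5](C3CC3)[n:7]2)cc1`, is built on a five-membered ring of one carbon atom and four nitrogen atoms, and it carries a phenyl group and a cyclopropyl group as its two substituents. Going round the ring by the labels gives the sequence C4, N2, N8, N5, N7 and back to C4. The ring carbon C4 is thus bonded to N2 on one side and to N7 on the other, while N2 is bonded to N8, N8 to N5, and N5 to N7. Both substituents stand on reacting atoms: the phenyl group is on C4, and the cyclopropyl group is on N5, attached through one of its own ring carbons. The atoms N2, N8 and N7 carry no substituent.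

Two bonds break in this step, and both are ring bonds: C4-N2 and N5-N8. Cutting them divides the five ring atoms into two fragments, with N2 and N8 in one, and C4, N7 and N5 in the other. Neither product contains a bond between atoms that were unbonded in the reactant, and neither product contains the ring.

The fragment of N2 and N8 leaves as dinitrogen, `N#N`, in which these two atoms are joined by a triple bond. The other fragment keeps both substituents and is the nitrile imine `[C:4](#[N+:7][N-:5]C1CC1)c1ccccc1`, an open chain that runs from the phenyl group through C4, N7 and N5 to the cyclopropyl group. As drawn, C4 and N7 are joined by a triple bond in this product, N7 bears a formal positive charge and N5 a formal negative charge. The reactant is drawn with no formal charges, and the two charges of the product cancel. Each substituent stays on the atom that bears it in the reactant. One molecule thus becomes two.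

How far a bond has come means the share that it has made of its change in Wiberg bond order between the path's two ends; energies are electronic, at B3LYP-D3(BJ)/def2-SVP, in the gas phase, counted from the minimum at the reactant end of the path. The barrier comes to 43.3 kcal/mol, the reaction energy to +24.4 kcal/mol. The saddle point has C4-N2 at 1.82 Å (bond order 0.51) and N5-N8 at 2.19 Å (bond order 0.31). The 256 steps of its class, computed alike, have a median of 68% for how far the two breaking bonds have come at the saddle point, and eight of ten lie between 67% and 70%; here it is 70% on the mean: this step lies at the upper edge of that span, within a point of its end. Of these steps the half with a reaction energy of +19.1 kcal/mol or under has its saddle points at a median of 68%, the other half at 68%: within a point of each other: in this class the two halves do not part; this step is of the more uphill half. From class to class: of the 154 classes computed alike, the third whose median reaction energies are the most downhill (-108.0 kcal/mol to -35.0 kcal/mol) has its classes' saddle points at a median of 26%, the middle third 39%, the third at the uphill end (-10.0 kcal/mol to +38.3 kcal/mol) 51%; this step's class, at +19.1 kcal/mol, is of the last third; for related steps textbooks know this direction, the more downhill the earlier the saddle point, as the Hammond postulate. On a next step of this step's class allow for 2 points to either side of the class's median: eight of ten or more of its steps lie within that.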